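Start with what the forecaster could see, and what was hidden. You get the drawn structures, the list of bonds that change, and the question. You get no energy, no length, no bond order. The reactant is `CC(=O)N(C)NC(=O)O`, and with its labels it reads `C[C:4](=O)[N:8](C)N[C:1](=O)[OH:5]`. The products are the three-membered ring `C[N:8]1N[C:1]1=O` and the acid `C[C:4](=O)[OH:5]`. What has to happen? N8-C1 forms and C4-O5 forms. C1-O5 breaks and N8-C4 breaks. The reacting atoms C1, O5, C4 and N8 make a ring of four atoms at the transition state, with each of the two heteroatoms changing its carbon partner.

How did the forecaster get from there to a barrier? The forecaster reasoned that the amide link N8-C4 is stabilised by the nitrogen lone pair and would be costly to give up. It reasoned that a three-membered ring with a carbonyl group on it should lie high in energy, so that the step should run against the energy gradient. The forecaster argued that an exchange of four bonds in one tight loop would add to the cost, and it expected a barrier above that of ordinary acyl transfers. What about the position of the saddle point? The forecaster inferred from the expected energy rise that the transition state should look like the products, and it guessed a late one. On that picture the forecaster thought that C1-O5 should be stretched a good way, while C4-O5 should already be closing in and stand somewhat tighter than its partner.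

Now to the calculation, and you begin with geometry. Take the oxygen that changes hands. The bond it gives up starts as C1-O5 measuring 1.35 Å at the reactant end of the path, and the optimised saddle point has C1-O5 measuring 1.89 Å at the transition state. For this breaking bond, the forecast of 1.95 Å for C1-O5 is 0.06 Å longer than the calculated value and counts as a hit. And the bond that O5 makes to the acetyl carbon? The same structure shows C4-O5 measuring 1.68 Å, on the way to C4-O5 measuring 1.35 Å at the product end of the path. The blind forecast of 1.85 Å for C4-O5 at the transition state is 0.17 Å longer than the calculated value.

How far along is the whole set of four bonds? You need a yardstick, and here the charges are IAO charges and the bond orders are of Wiberg's kind, in the IAO basis, at B3LYP-D3(BJ)/def2-SVP. On the side of the new ring, N8-C1 has made 69% of its change in bond order at the transition state, and C1-O5 has made 68% of its change in bond order. On the acetyl side, C4-O5 has made 51% of its change in bond order, and N8-C4 has made 44% of its change in bond order. Over the set, on average the four forming and breaking bonds stand at 58% of their change in bond order. As to where the saddle point lies on the path, the blind forecast that the transition state would be late does not hold: the saddle point is central.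

That leaves the height of the climb. A word on bookkeeping: barriers are counted from the minimum at the reactant end of the path; unless something else is named they are given in electronic energy, in the gas phase, at ωB97M-V/def2-TZVP//B3LYP-D3(BJ)/def2-SVP. The end points of the path are connected by a reaction energy in electronic energy between the minima at the two ends of the path at ωB97M-V/def2-TZVP//B3LYP-D3(BJ)/def2-SVP in the gas phase that comes to 48.0 kcal/mol. How high is the saddle point itself? In the calculation this step faces an 87.7 kcal/mol barrier in electronic energy above the minimum at the reactant end of the path at ωB97M-V/def2-TZVP//B3LYP-D3(BJ)/def2-SVP in the gas phase. Set against that figure, the blind forecast of 52.0 kcal/mol for the barrier in electronic energy above the minimum at the reactant end of the path at ωB97M-V/def2-TZVP//B3LYP-D3(BJ)/def2-SVP in the gas phase lies 35.7 kcal/mol under the calculated value.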